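The groups around the reacting atoms can be read off `[c:5]1cc2[C@H]3/C([C@H](C=C(C)C3)Cc2nc1OC[CH:3]=[CH2:4])=C/C>>c12OC[C@@H:3]([c:5]1cc1c(n2)C[C@@H]2/C(=C\C)[C@H]1CC(C)=C2)[CH2:4]`. C5 is the carbon of the pyridine ring that carries the open valence. One neighbour of C5 is the ring carbon bearing the allyl ether oxygen, and that ring carbon is also bonded to the ring nitrogen. The oxygen is joined to a methylene group, and this group is joined to C3, the inner carbon of the alkene. C4 is the terminal methylene end of the same alkene.

The drawing shows a closure of a five-membered ring by an aryl radical onto an allyl group.

Which bonds have to change? C3-C5 forms, and the drawing shows no bond that breaks. C4-C3 becomes single, and in the product C4 carries the open valence outside the new ring. That ring runs through C5, the oxygen-bearing ring carbon, the oxygen, the methylene group and C3.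

How far apart are C3 and C5 at the saddle point, and how long is the alkene bond there? The alkene shows a C4-C3 length of 1.32 Å at the path's reactant end. The computed saddle point has C3-C5 of length 2.29 Å at the saddle, beside C4-C3 measuring 1.35 Å at the transition state. The two bonds drawn as single in the product come out with a C3-C5 length of 1.52 Å in the path's last minimum and C4-C3 measuring 1.48 Å at the end of the path.

How high is the barrier, and where does the step end? For what comes next, gas-phase electronic energy is meant, counted from the minimum at the start of the path. A neural network potential named OrbMol v2 provided both geometries and energies. The calculation shows a 3.4 kcal/mol barrier. The step comes out with a reaction energy of -33.4 kcal/mol, from the first minimum to the last. A single starting conformer lies behind the barrier. The potential stands in for ωB97M-V with def2-TZVPD.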